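`Cl[C:4]#[N+:8][O-:1].FC(F)[C:7](C(F)(F)F)=[O:9]>>FC(F)[C@:7]1(C(F)(F)F)[O:1][N:8]=[C:4](Cl)[O:9]1`

`[CH:4]#[N+:8][O-:1].FC(F)[C:7](C(F)(F)F)=[O:9]>>FC(F)[C@:7]1(C(F)(F)F)[O:1][N:8]=[CH:4][O:9]1`

The two reactions shown share their class: either one, taken from left to right as drawn, is a 1,3-dipolar cycloaddition of a nitrile oxide to a carbonyl group.

Same in both: the carbonyl partner, a ketone whose carbon C7 carries a difluoromethyl group and a trifluoromethyl group and is double-bonded to O9. The bond changes are shared too, so I write them once. On the left-hand side of each reaction stand two separate molecules, that ketone and a nitrile oxide, the chain C4, N8, O1 with a triple C4-N8 bond, a formal plus charge on N8 and a formal minus charge on O1. On the right-hand side stands one molecule with a five-membered ring, running O1, N8, C4, O9, C7 and closing back on O1, and the formal charges are gone. Two bonds form, C4-O9 and O1-C7. None breaks outright: C4-N8 is a double bond on the right, and O9-C7 drops to a single bond. The one change of group sits on C4: the chloro member has a chlorine atom there, the hydrogen member a hydrogen atom. On the left-hand side that group is bonded to the carbon end of the nitrile oxide; on the right-hand side, to the ring carbon between N8 and O9. On both sides it stands directly on C4, an atom whose bonds change.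

The reaction energies compared are electronic ones, for the gas phase; the four numbers rest on the structures optimised at B3LYP-D3(BJ)/def2-SVP; reaction energies are ranked with their signs, the more negative being the lower, and not ranked at 1.0 kcal/mol or less apart; for both members the reaction energy is taken between the separate, relaxed molecules of the two sides, right-hand side less left-hand side.

The chloro member has a reaction energy of -45.0 kcal/mol at B3LYP-D3(BJ)/def2-SVP, the hydrogen member one of -38.3 kcal/mol; the two differ by 6.7 kcal/mol, with the chloro member the lower.

For the reaction energy at B3LYP-D3(BJ)/def2-TZVP the calculation returns -40.2 kcal/mol for the chloro member and -33.8 kcal/mol for the hydrogen member; the chloro member's reaction energy is the lower of the two, by 6.4 kcal/mol.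

The difference, the hydrogen member's reaction energy less the chloro member's, is itself a reaction energy: that of a formal exchange, the hydrogen member's reaction run forwards and the chloro member's run backwards.

As the level changes, the chloro member's reaction energy shifts by +4.8 kcal/mol, the hydrogen member's by +4.5 kcal/mol; with its sign, the difference is +6.7 kcal/mol before and +6.4 kcal/mol after the change, 0.3 kcal/mol apart.

Within the class (42 counted pairs from 42 reactions), one reaction energy shifts by 3.7 kcal/mol and a pair's difference by 0.5 kcal/mol (median sizes); in eight pairs out of ten the difference changes by 0.8 kcal/mol at most; for the 40 pairs that can be ranked at B3LYP-D3(BJ)/def2-SVP, the ranking at B3LYP-D3(BJ)/def2-TZVP is the same in 35, reversed in none and too close to call in 5; this pair is one of the pairs counted for the class.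

Given a further pair from this class, the difference at B3LYP-D3(BJ)/def2-SVP serves as the estimate at B3LYP-D3(BJ)/def2-TZVP, to within 0.8 kcal/mol eight times out of ten; in 35 of the 40 ranked pairs the lower member stays the same; one reaction energy alone shifts by 3.7 kcal/mol in the median, at least double the 0.5 kcal/mol of a difference; the counts compare one setting with the other and give no verdict on either level.

For this pair the rule is off by 0.3 kcal/mol, a miss within the 0.8 kcal/mol that covers eight pairs in ten; the ranking is the same both times: the chloro member lies lower at B3LYP-D3(BJ)/def2-SVP and at B3LYP-D3(BJ)/def2-TZVP.

How often such an estimate holds was counted on some computed cases of the class; for further cases it may hold less often.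

With the geometries unchanged, a better level, ωB97M-V/def2-TZVP, gives reaction energies of -52.7 kcal/mol for the chloro member and -44.8 kcal/mol for the hydrogen member.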